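`C[N+:3](C)([CH2:1][CH3:7])[CH-:8]C1CCC1`

The bonds to make and break, H7-C8, H7-C7 and C1-N3, you read straight off the drawing: `C[N+:3](C)([CH2:1][CH3:7])[CH-:8]C1CCC1>>[CH2:7]=[CH2:1].C[N:3](C)[CH2:8]C1CCC1`. As drawn, from left to right, this step is an alpha',beta elimination of a free ammonium ylide over five centres, the ylide carbon taking the beta hydrogen, giving an alkene and a tertiary amine. What is the starting molecule? It is `[CH3:7][CH2:1][N+:3](C)(C)[CH-:8]C1CCC1`, with the positive formal charge on N3 and the negative one on C8, the carbon bonded to it. N3 bears four carbons: two methyl groups, C8 and C1. Where do you find the beta hydrogen? Trace the ethyl group outward from N3: C1 is its methylene carbon, C7 its methyl carbon, and H7 is one of the three hydrogens on C7. C8 bears one hydrogen and a cyclobutyl group, a four-membered carbon ring as drawn. Which changes does the drawing ask for? H7-C7 breaks and H7-C8 forms, and C1-N3 breaks as well. What do you get? Two molecules: `[CH2:7]=[CH2:1]`, in which C7-C1 rises to a double bond, and `C[N:3](C)[CH2:8]C1CCC1`, in which N3 is a neutral amine nitrogen bearing three carbons and C8 is an uncharged methylene carbon holding the former H7. B3LYP-D3(BJ)/def2-SVP, gas phase, for energies, geometries and harmonic frequencies alike; in this class one molecule passes through the saddle point, and both barriers count from the reactant at its lowest located minimum. The zero-point energy is the vibrational energy left at absolute zero; the saddle point's share less the starting point's is added to the electronic barrier. -1.9 kcal/mol: that is the correction of this step, whose barrier is 5.5 kcal/mol in electronic energy and 3.6 kcal/mol with zero-point energy. Counted over 35 of the class's steps, the correction has a median of -3.2 kcal/mol; the middle four fifths reach from -4.0 kcal/mol to -1.6 kcal/mol; the step told here lies inside that range. The electronic barrier of a further step, lowered by 3.2 kcal/mol, estimates the barrier with zero-point energy; the margin, 1.6 kcal/mol, was enough for at least four in five counted steps. For this step the median correction gives 2.3 kcal/mol, the computed barrier 3.6 kcal/mol: a gap of 1.3 kcal/mol, inside the margin.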